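Read off `COC(=O)c1cccc([C:8]#[N+:9][S-:1])c1.Cl[C:2]#[CH:5]>>COC(=O)c1cccc(-[c:8]2[n:9][s:1][cH:5][c:2]2Cl)c1`, the bonds to be made are C8-C2 and S1-C5; no bond is broken outright, and C8-N9 and C2-C5 are the two whose order changes. As drawn, from left to right, this step is a 1,3-dipolar cycloaddition of a nitrile sulfide to an alkyne. The nitrile sulfide `COC(=O)c1cccc([C:8]#[N+:9][S-:1])c1` is a benzene ring with two groups meta to each other. One is a methyl ester, which stands unchanged on both sides of the arrow. The other is a three-atom chain: C8 is bonded to the benzene ring, C8-N9 is drawn as a triple bond, and S1 hangs on N9, with a formal plus charge on N9 and a formal minus charge on S1. C8 and S1 are the two ends of that chain, and they are the atoms that receive the new bonds. The alkyne `Cl[C:2]#[CH:5]` is chloroacetylene: two carbons joined by a triple bond, with chlorine on C2 and hydrogen on C5. Its two carbons are the other ends of the new bonds. C8-C2 joins carbon to carbon, with the chlorine-bearing alkyne carbon going to the chain's carbon end. S1-C5 joins sulfur to the hydrogen-bearing alkyne carbon. The product `COC(=O)c1cccc(-[c:8]2[n:9][s:1][cH:5][c:2]2Cl)c1` has a new five-membered ring of C8, N9, S1, C5 and C2, an isothiazole, and the formal charges are gone. In it, C8 bears the ester-substituted benzene ring, C2 the chlorine and C5 the hydrogen, so the benzene ring and the chlorine sit on neighbouring ring carbons. On geometries from B3LYP-D3(BJ)/def2-SVP throughout: electronic energies in the gas phase, with barriers from the separated molecules. Between B3LYP-D3(BJ)/def2-SVP and ωB97M-V/def2-TZVP this step's barrier moves by +3.8 kcal/mol: from 8.2 kcal/mol to 12.0 kcal/mol. Over 298 steps of the class, computed alike, that change has a median of +3.9 kcal/mol; its middle eight tenths run from +3.2 kcal/mol to +5.3 kcal/mol: this step lies inside that span. A next step of this class computed alike: its barrier at B3LYP-D3(BJ)/def2-SVP plus the class's median, give or take 1.4 kcal/mol, is what to expect at ωB97M-V/def2-TZVP: it held in eight of ten or more of these steps. For this step too the sum came within the allowance: 12.1 kcal/mol, 0.1 kcal/mol from its barrier at ωB97M-V/def2-TZVP.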